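Notes to self on the fragmentation of `C[C@@H](O)CC(N)=O` into `C=CC` and `NC(=O)O`. What the forecaster could see: the drawn structures, the list of bonds that change, the method and the medium. What it could not see: any energy, length or bond order from the calculation.

The labelled reaction is `C[C@@H:5]([OH:3])[CH2:4][C:9](N)=O>>C[CH:5]=[CH2:4].N[C:9](=O)[OH:3]`. Reading it off the drawing: O3 is the hydroxyl oxygen and sits on C5, which also carries the methyl group. C4 is the methylene carbon between C5 and the amide carbon C9. In the step C9-O3 forms, C4-C9 breaks and C5-O3 breaks. C5-C4 rises to a double bond, which is the double bond of the alkene product. O3 keeps its hydrogen throughout, so C9 ends up with its nitrogen, its carbonyl oxygen and the migrated hydroxyl group. The reacting atoms O3, C5, C4 and C9 close a ring of four atoms at the transition state.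

Now the forecast, retold briefly. The forecaster reasoned that a four-centre process of this kind is disfavoured by orbital symmetry. It reasoned that the forming and the breaking bond at C9 must both be partly present in a small ring with poor overlap, so the barrier should be very high. The forecaster thought the amide carbon could accept the incoming oxygen, and it thought this would help somewhat. It also expected the methyl group on C5 to support the developing alkene. The forecaster argued that two single bonds must break in the same step with no hydrogen moving to relieve charge, so it expected a barrier above that of ordinary six-centre fragmentations. For the geometry, the forecaster pictured C4-C9 as stretched but still present, and it pictured C9-O3 as comparably long. The forecaster concluded that the transition state would be central, with the geometry expected to be pulled toward neither end of the path.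

On to the calculated structure. I start with the new bond to oxygen. The optimised saddle point has a C9-O3 distance of 1.61 Å at the transition state, on the way to a C9-O3 distance of 1.36 Å at the product end of the path. The blind forecast of 1.95 Å for C9-O3 at the transition state is 0.34 Å longer than the calculated value.

Next the carbon-carbon bond that has to go. It starts from a C4-C9 distance of 1.52 Å at the reactant end of the path, and the saddle point shows a C4-C9 distance of 1.86 Å at the transition state. For this bond, the forecast of 2.05 Å for C4-C9 is 0.19 Å longer than the calculated value.

The third bond of the set, noted for completeness, starts from a C5-O3 distance of 1.41 Å at the reactant end of the path and stands at a C5-O3 distance of 1.94 Å at the transition state. The saddle point is characterised by a single imaginary frequency of 696i cm-1. Within that mode, C4-C9 makes up 46% of the stretching of the three forming and breaking bonds in the imaginary mode.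

How high is the climb? Convention for the energies in these notes: the level is ωB97M-V/def2-TZVP//B3LYP-D3(BJ)/def2-SVP in the gas phase and the energies are given in electronic energy, unless something else is named; a barrier is counted from the minimum at the reactant end of the path. The computed path has a 74.4 kcal/mol barrier in electronic energy above the minimum at the reactant end of the path at ωB97M-V/def2-TZVP//B3LYP-D3(BJ)/def2-SVP in the gas phase. The blind forecast of 57.0 kcal/mol for the barrier in electronic energy above the minimum at the reactant end of the path at ωB97M-V/def2-TZVP//B3LYP-D3(BJ)/def2-SVP in the gas phase lies 17.4 kcal/mol under the calculated value. For the two ends of the path the calculation finds a 9.8 kcal/mol reaction energy in electronic energy between the minima at the two ends of the path at ωB97M-V/def2-TZVP//B3LYP-D3(BJ)/def2-SVP in the gas phase.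

Last question: how far has each bond come at the saddle point? A note on definitions before that: the charges are IAO charges and the bond orders are of Wiberg's kind, in the IAO basis, at B3LYP-D3(BJ)/def2-SVP. In bond orders the ring shows C9-O3 with a bond order of 0.63 at the transition state, C4-C9 with a bond order of 0.54 and C5-O3 with a bond order of 0.38. The bond between the two alkene carbons appears as C5-C4 with a bond order of 1.27. As progress, C9-O3 stands at 60% of its change in bond order, C4-C9 stands at 45% of its change in bond order, and C5-O3 stands at 61% of its change in bond order. On average the three forming and breaking bonds stand at 55% of their change in bond order. Along the path the bonds change in one stage. On where the saddle point lies along the path, the blind forecast that the transition state would be central holds: this is a central transition state.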